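Which bonds have to be made and broken when these two molecules combine in `CC(=O)[N-:6]/[N+:8](C)=[N:9]/C.C/[CH:3]=[CH:7]/[N+](=O)[O-]>>CC(=O)[N:6]1[N:8](C)[N:9](C)[C@@H:7]([N+](=O)[O-])[C@@H:3]1C`?

Two bonds form, N9-C7 and N6-C3, and no pair of atoms comes apart. As drawn, from left to right, this step is a 1,3-dipolar cycloaddition of an azimine to an alkene. On the left stand two molecules. The azimine `C/[N:9]=[N+:8](\C)[N-:6]C(C)=O` is an open chain of three nitrogens, N6, N8 and N9, with a formal negative charge on N6, a formal positive charge on N8 and a double bond between N8 and N9. The alkene `C/[CH:3]=[CH:7]/[N+](=O)[O-]` has its double bond between C3 and C7, trans as drawn. N9-N8 drops to a single bond, and C7-C3 drops to a single bond. The new bond N9-C7 joins a nitrogen bearing a methyl group to the carbon bearing the nitro group. The new bond N6-C3 joins the nitrogen bearing the acetyl group to the carbon bearing a methyl group. On the right stands one molecule, `CC(=O)[N:6]1[C@@H:3](C)[C@H:7]([N+](=O)[O-])[N:9](C)[N:8]1C`, a five-membered ring of three nitrogens and two carbons. In it the formal charges on N6 and N8 are gone, and C3 and C7 are stereocentres.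

In this class two molecules become one; the geometries, the harmonic frequencies and the energies all come from one level, B3LYP-D3(BJ)/def2-SVP in the gas phase; for both reaction energies the reactant side's energy is taken off the product side's: a difference between the separate, relaxed molecules of the two sides. A correction of +4.4 kcal/mol leads from this step's reaction energy of -47.9 kcal/mol in electronic energy to -43.5 kcal/mol with zero-point energy. The correction is a change in zero-point energy, the energy that every vibration keeps even at absolute zero: where two molecules join, part of their translation and rotation turns into new vibrations, which add to the product side's zero-point energy. Across all classes, over 22,029 computed steps in which two molecules become one (none larger than 28 non-hydrogen atoms), around a median of +4.5 kcal/mol, four in five of the corrections lie from +3.4 kcal/mol to +5.6 kcal/mol; where no class is known, add 4.5 kcal/mol to the electronic reaction energy and keep a margin of 1.1 kcal/mol. That margin comes from the classes counted, most of them cycloadditions, and holds less often outside them. The 232 steps counted for this class have their median correction at +4.6 kcal/mol, and four in five of the corrections lie between +4.2 kcal/mol and +5.1 kcal/mol; this step lies inside that range. The finer rule puts the reaction energy with zero-point energy of a further step of the class at its electronic reaction energy plus 4.6 kcal/mol, margin 0.5 kcal/mol, as far as that range reaches from the median; what the margin covers is the correction's spread, not the error of a reaction energy. On this step the coarser rule gives -43.4 kcal/mol against -43.5 kcal/mol computed: 0.1 kcal/mol apart, inside the coarser rule's margin of 1.1 kcal/mol. Worked with the class's median, -47.9 kcal/mol plus 4.6 kcal/mol comes to -43.3 kcal/mol, 0.2 kcal/mol from the computed -43.5 kcal/mol, inside the class's margin of 0.5 kcal/mol; of the two the rule by the count of molecules lands nearer.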